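The question is which bonds change between the labelled atoms of the step `C[C@@H:7]1[CH:3]=[C:5](Cl)[CH2:4][C:8](=O)[O:6]1>>C/[CH:7]=[CH:3]/[C:5](Cl)=[CH2:4].O=[C:8]=[O:6]`. In the six-membered ring of the reactant, C7 carries a methyl group, a hydrogen and the ring oxygen O6; C5 carries chlorine and is doubly bonded to C3; C4 is a methylene group between C5 and the carbonyl carbon C8. The step drawn here, read from left to right, is a retro-hetero-Diels-Alder loss of carbon dioxide from a 3,6-dihydro-2-pyranone to a diene. C4-C8 breaks, and C7-O6 breaks in the same step. The carbon dioxide holds C8, O6 and the carbonyl oxygen, and O6-C8 rises to a double bond. In the diene, C4-C5 rises to a double bond, C3-C7 rises to a double bond, drawn trans, and C5-C3 drops to a single bond. C7 is a stereocentre in the reactant and none in the diene. A barrier is counted from the reactant at its lowest located minimum; the barriers told here are electronic energies, all at B3LYP-D3(BJ)/def2-SVP; the geometries are those optimised in the gas phase, and a solvent model enters by single-point energies on them. This step's barrier stands at 31.6 kcal/mol in a conductor-like polarizable continuum model of acetonitrile and at 32.5 kcal/mol in the SMD (solvation model based on density) continuum model of acetonitrile: the change of model shifts the barrier by +0.9 kcal/mol. Looking at all 493 counted steps of this class, the median shift of the barrier is +0.7 kcal/mol; eight of ten lie between +0.3 kcal/mol and +1.1 kcal/mol; this step, itself counted, lies within that span. Where a further step of this class comes in, add 0.7 kcal/mol to the value in the conductor-like model of acetonitrile, and the result estimates that step's barrier in the SMD model of acetonitrile; that estimate has a margin of 0.4 kcal/mol, the span's greatest distance from the median; the margin speaks of the shift alone and leaves open whether either model is right; at 0.4 kcal/mol the margin is over half of the median's 0.7 kcal/mol: the rule says which way the barrier shifts rather than how far. On the present step 31.6 kcal/mol plus 0.7 kcal/mol comes out at 32.3 kcal/mol, beside 32.5 kcal/mol computed in the SMD model of acetonitrile; the gap, 0.2 kcal/mol, lies inside the margin; with nothing added the gap would be 0.9 kcal/mol.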